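The reactant side holds two molecules, `Cl[C:3]1=[CH:6]CC[CH:8]=[CH:5]1` and `[CH2:9]=[O:7]`: a six-membered carbon ring with two conjugated double bonds and a chlorine on one of the inner diene carbons, and formaldehyde with its carbonyl group. The product `Cl[C:3]1=[CH:5][C@H:8]2CC[C@@H:6]1[CH2:9][O:7]2` is bicyclic, with an oxygen-containing bridge across the former ring. Two bonds form, C6-C9 and C8-O7. In the calculation the reactant end of the path is one complex in which the two partners lie side by side.

The IAO charges on the labelled atoms, at B3LYP-D3(BJ)/def2-SVP, in e, each at the reactant end of the path, at the transition state and at the product end: C6 -0.15, -0.14, -0.12; C3 -0.02, 0.04, -0.01; C5 -0.17, -0.19, -0.19; C8 -0.11, 0.02, 0.09; C9 0.15, 0.04, -0.03; O7 -0.36, -0.46, -0.41.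

C9 is the methylene carbon of formaldehyde and O7 the oxygen double-bonded to it in the drawing; on the way to the transition state C9 and O7 have become more negative by 0.11 e and 0.10 e: the two largest such shifts among the labelled atoms. C8 is the diene terminus remote from the chlorine-bearing carbon, flanked by a ring methylene group, and it is the atom that meets the carbonyl oxygen; among the labelled atoms C8 has become more positive by 0.13 e on the way to the transition state, more than any other. By the transition state the larger part of the shift in charge on the labelled atoms has taken place.

Once more in the order reactant end of the path, transition state, product end, the bonds that change have these Wiberg orders (IAO basis, at B3LYP-D3(BJ)/def2-SVP): C6-C9 0.00, 0.48, 0.97; C8-O7 0.00, 0.28, 0.93; C3-C5 1.08, 1.36, 1.84; C6-C3 1.79, 1.35, 1.00; C5-C8 1.84, 1.48, 1.00; C9-O7 1.98, 1.48, 0.97.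

C6-C9 joins the diene terminus next to the chlorine-bearing carbon to the formaldehyde carbon, and C8-O7 joins the other terminus to the carbonyl oxygen; of the bonds that form or break, C6-C9, which forms, has come furthest at the transition state, 49% of its change in bond order, and C8-O7, which forms, least, 30%. Reactant end of the path, transition state, product end: in that order, the sum of the Wiberg orders of the changing bonds that end at one atom: C9 (C6-C9 and C9-O7): 1.98, 1.96, 1.94, all three within 0.10 of each other; O7 (C8-O7 and C9-O7): 1.98, 1.76, 1.90, the transition state's the lowest of the three; C8 (C8-O7 and C5-C8): 1.84, 1.76, 1.93, the transition state's neither the lowest nor the highest of the three by as much as 0.10.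

For the addition of the carbonyl group across the ring diene the calculation gives a 19.1 kcal/mol barrier in electronic energy above the separated molecules at ωB97M-V/def2-TZVP//B3LYP-D3(BJ)/def2-SVP in the gas phase.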